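Notes on one oxygen shift. The forecaster could see the drawn structures, the bonds that change, the level and the medium; it could see no number from the calculation.

The step as drawn: `C=C(C)/[CH:7]=[N:8]/[C:3](=C)[O:4]O>>C=C(C)[CH:7]([N:8]=[C:3]=C)[O:4]O`. In the reactant, C3 carries O4 of the hydroperoxy group and a methylene end, and it is joined through N8 to C7. C7 is doubly bound to N8 and carries an alkenyl group with a methyl on it. In the product, O4 sits on C7, and C3 stands between N8 and the methylene carbon with a double bond on each side. C7-O4 forms, C3-O4 breaks, C7-N8 drops to a single bond and C3-N8 rises to a double bond. At the transition state the reacting atoms C3, N8, C7 and O4 form a ring of four atoms.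

The forecaster pictured O4 swinging across the three-atom frame from C3 to C7. It reasoned that the nitrogen lone pair could help build up C3-N8 while the oxygen lone pair attacked C7 in the same plane. That should keep the barrier well under the cost of an all-carbon shift. The forecaster thought C3-O4 would have to stretch a long way before C7-O4 took over. It judged the product with its cumulated double bonds to be less stabilised than the conjugated reactant. The alkenyl group on C7 was thought to help slightly. The forecaster inferred a value for the barrier from these points. It expected both carbon-oxygen distances to be long and nearly equal at the transition state. The transition state should then lie midway between reactant and product.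

Now the calculation, geometry to begin with. The breaking bond starts from C3-O4 at 1.38 Å at the reactant end of the path and arrives at C3-O4 at 1.85 Å at the transition state. The forecast of 1.95 Å for C3-O4 was 0.10 Å too long, which counts as a hit. The new bond comes out with C7-O4 at 1.42 Å at the product end of the path, and the calculated path passes through C7-O4 at 1.87 Å at the transition state. The forecast of 1.90 Å for C7-O4 was 0.03 Å too long, which counts as a hit. Side by side, C7-O4 at the transition state, 1.87 Å, and C3-O4, 1.85 Å, are about the same.

Bond orders and charges come next. The charges are IAO charges and the bond orders are of Wiberg's kind, in the IAO basis, at B3LYP-D3(BJ)/def2-SVP. The carbon-oxygen pair shows C7-O4 with a bond order of 0.47 at the transition state and C3-O4 with a bond order of 0.44. The frame bonds, for their part, show C7-N8 with a bond order of 1.25 and C3-N8 with a bond order of 1.54. The receiving carbon shows a charge of 0.03 e on C7 at the reactant end of the path beside a charge of 0.17 e on C7 at the transition state. The moving oxygen shows a charge of -0.20 e on O4 at the reactant end of the path beside a charge of -0.26 e on O4 at the transition state. The carbon giving it up shows a charge of 0.29 e on C3 at the reactant end of the path beside a charge of 0.30 e on C3 at the transition state.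

On progress, C7-O4 stands at 50% of its change in bond order, and C3-O4 stands at 56% of its change in bond order. On average the two forming and breaking bonds stand at 53% of their change in bond order, alongside a synchronicity of 0.94 at the transition state. The blind forecast that the transition state would be central holds: this is a central transition state.

Energies remain. The path runs in one stage. What follows is electronic energy at ωB97M-V/def2-TZVP on geometries from B3LYP-D3(BJ)/def2-SVP in the gas phase wherever nothing else is named, with each barrier counted from the minimum at the reactant end of the path. For the overall step the calculation has a reaction energy of 8.7 kcal/mol in electronic energy between the minima at the two ends of the path at ωB97M-V/def2-TZVP//B3LYP-D3(BJ)/def2-SVP in the gas phase. The barrier in electronic energy above the minimum at the reactant end of the path in the gas phase, always with the saddle point and the minima on both sides as optimised at B3LYP-D3(BJ)/def2-SVP, comes to 56.6 kcal/mol at B3LYP-D3(BJ)/def2-SVP, 60.4 kcal/mol at M06-2X/def2-TZVP and 56.0 kcal/mol at ωB97M-V/def2-TZVP. The blind forecast of 32.0 kcal/mol for the barrier in electronic energy above the minimum at the reactant end of the path at ωB97M-V/def2-TZVP//B3LYP-D3(BJ)/def2-SVP in the gas phase was 24.0 kcal/mol too low.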